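The bonds at stake lie in this step: `[RhH2+:7]<-1<-2(<-[CH:6](Cc3ccccc3/C=C/C3NCC[N:8]=3)=[CH2:3]1)(<-[OH:1]C)<-[P:5](CCC[P:4]2(c1ccccc1)c1ccccc1)(c1ccccc1)c1ccccc1>>[RhH+:7]<-1(<-[P:5](c2ccccc2)(c2ccccc2)CCC[P:4]1(c1ccccc1)c1ccccc1)([C@H:6](Cc1c(cccc1)/C=C/C1NCC[N:8]=1)[CH3:3])<-[OH:1]C` C3-H7 forms while Rh7-H7 and Rh7-C3 turn into an agostic contact. What happens here is a hydride shift from a cationic rhodium dihydride to the end carbon of a bound alkene. An arrow in the drawing marks a ligand atom that lends electrons to the metal, and neighbouring carbons with arrows are held side-on as one unit. Energies and structures were obtained with OrbMol v2, which is a neural network potential.

Reading the drawing outward from the metal, we find the alkene C6 and C3 held side-on, with H7 beside it and a further hydride that stays on Rh7 throughout. In the starting complex Rh7 holds bis(diphenylphosphino)propane and methanol. The chelate closes a ring through P4, P5 and a chain of methylene groups, and each phosphorus carries a pair of phenyl groups. From C6 a methylene link leads to a benzene ring, whose neighbouring ring position holds a further alkene ending in a ring that contains N8. The methanol oxygen carries H1, which faces N8. Only H7 and C3 exchange partners; the rest of the frame follows them.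

The drawing leaves several matters open. Does the alkene need to turn before H7 can move? The alkene starts lined up with the bond from Rh7 to H7, so no turn is in the barrier. Where do H7 and C3 finish? At the end H7 and C3 are held by Rh7 in an agostic contact that is not drawn. What balances the cationic charge? The complex holds one positive charge, with no counterion. Do other ligand arrangements enter the picture? Forms with the ligands rearranged were not computed. What is the length of the new bond at the transition state? No length is given for C3-H7 in the transition state, where the method is less sure.

The geometry can now be followed along the path. In the second minimum C3-H7 reads 1.18 Å. Rh7-H7 moves from 1.57 Å in the first minimum to 1.61 Å at the transition state and to 1.86 Å in the second minimum. Rh7-C3 moves from 2.28 Å in the first minimum to 2.23 Å in the transition structure and to 2.32 Å in the second minimum. Along the former alkene, in the first minimum C6-C3 is 1.37 Å, at the saddle point 1.42 Å, in the second minimum 1.50 Å. Rh7-C6 passes from 2.17 Å in the transition state to 2.07 Å in the second minimum. On the chelate, Rh7-P5 comes to 2.34 Å in the transition structure, against 2.39 Å in the first minimum and 2.24 Å in the second minimum, while Rh7-P4 stands at 2.32 Å in the transition structure, against 2.27 Å in the first minimum and 2.38 Å in the second minimum. Across the molecule, the contact H1···N8 keeps the value 1.7 Å from start to end.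

The energies complete the account. OrbMol v2 approximates ωB97M-V/def2-TZVPD, and a small network trained at this level on similar steps corrected its electronic energies. Zero-point energy is left out of the electronic energies, and a hydrogen moves in this step. Counting starts at the starting minimum, with gas-phase electronic energy. The step requires a climb of 2.8 kcal/mol to the saddle point. The barrier belongs to one initial conformer. The second minimum sits 4.0 kcal/mol below the first. One barrier of the step, forward or back, is near the error of the method.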